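`c1cc(/[CH:1]=[CH:8]\[CH2:7][N:6]=[N+:3]=[N-:4])ccn1`

The two azides differ in one group, the one on C1: a 4-pyridyl ring in `[N-:4]=[N+:3]=[N:6][CH2:7]/[CH:8]=[CH:1]\c1ccncc1` and a tert-butyl group in `CC(C)(C)/[CH:1]=[CH:8]\[CH2:7][N:6]=[N+:3]=[N-:4]`. The rest of the chain is the same in both. C1 is doubly bonded to C8, C8 is joined to the methylene carbon C7, and C7 carries the azide through N6, with N3 in the middle and N4 at the terminus. The step is drawn for the 4-pyridyl member as `c1cc(/[CH:1]=[CH:8]\[CH2:7][N:6]=[N+:3]=[N-:4])ccn1>>c1cc([C@@H:1]([N:4]=[N+:3]=[N-:6])[CH:8]=[CH2:7])ccn1`, and the tert-butyl member carries the same labels. Reading the drawing along the chain, N4-C1 forms and N6-C7 breaks. C8-C1 drops to a single bond, and C7-C8 rises to a double bond. The azide thus moves from C7 to C1, attached now through N4, and N6 becomes its terminus. The varied group sits directly on an atom that gains a bond, and the bond that breaks lies at the other end of the allyl unit, at C7.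

What does exchanging one group for the other do to the barrier? Does the forming bond at C1 differ between the members, and does the breaking bond at C7? Where does each reaction end? What follows is electronic energy at ωB97M-V/def2-TZVP on geometries from B3LYP-D3(BJ)/def2-SVP in the gas phase wherever nothing else is named, with each barrier counted from the reactant at its lowest located minimum. Setting the two members side by side, from the tert-butyl member to the 4-pyridyl member the barrier in electronic energy above the reactant at its lowest located minimum at ωB97M-V/def2-TZVP//B3LYP-D3(BJ)/def2-SVP in the gas phase goes up by 2.1 kcal/mol, from 26.4 kcal/mol to 28.5 kcal/mol.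

For the transition states, charges are IAO charges and bond orders are Wiberg bond orders in the IAO basis, at B3LYP-D3(BJ)/def2-SVP. The inquiry starts with N4-C1, the new bond at the carbon that bears the group, and with the charges on the reacting atoms. Across the pair, the two members are about the same in the N4-C1 distance, the charge on N4, the charge on N6, the charge on C7 and the charge on C1, all at the transition state. The breaking bond at C7 is the next to examine. N6-C7 at the transition state of the 4-pyridyl member, 2.15 Å, is longer than that bond at the transition state of the tert-butyl member, 2.10 Å. Within each member the two bonds can then be set against each other. N4-C1 at the transition state of the 4-pyridyl member, 2.14 Å, and N6-C7, 2.15 Å, are about the same, while N6-C7 at the transition state of the tert-butyl member, 2.10 Å, is shorter than N4-C1, 2.15 Å. How far has each bond come? At the transition state of the 4-pyridyl member, N4-C1 is less advanced than N6-C7, and at the transition state of the tert-butyl member, N4-C1 is less advanced than N6-C7. Along the path as a whole, the transition state is central in both members.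

What remains is the end of the step, the product with N4 on C1 and the double bond between C7 and C8: `C=C[C@H](N=[N+]=[N-])c1ccncc1` for the 4-pyridyl member and `C=C[C@H](N=[N+]=[N-])C(C)(C)C` for the tert-butyl member. In the calculation, the reaction energy in electronic energy between the reactant and the product, each at its lowest located minimum at ωB97M-V/def2-TZVP//B3LYP-D3(BJ)/def2-SVP in the gas phase for the 4-pyridyl member, 1.7 kcal/mol, is higher than that for the tert-butyl member, -4.3 kcal/mol. For the geometries themselves, the barrier in electronic energy above the reactant at its lowest located minimum at B3LYP-D3(BJ)/def2-SVP in the gas phase for the 4-pyridyl member, 26.8 kcal/mol, is higher than that for the tert-butyl member, 24.3 kcal/mol.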